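Student: How high is the barrier for `Fc1ccc([C:7]#[N+:1][O-:3])cc1.OC[C:5]#[CH:2]>>OC[c:5]1[c:7](-c2ccc(F)cc2)[n:1][o:3][cH:2]1`, and what does its transition state look like?

Tutor: The forecaster's first thought on seeing the structures was that the aryl ring on C7 should be conjugated with the nitrile oxide and should settle it slightly, and that this should raise the barrier.

The step drawn here, read from left to right, is a 1,3-dipolar cycloaddition of a nitrile oxide to an alkyne.

Take the drawing slowly, because everything else starts from it. Partner A is `[O-:3][N+:1]#[C:7]c1ccc(F)cc1`, which bears N1, O3 and C7, and partner B is `[CH:2]#[C:5]CO`, which bears C2 and C5. In partner A the chain runs from C7 through N1 to O3, with a formal plus charge on N1 and a formal minus charge on O3. C7 also carries the ring with the fluorine. In partner B, C5 and C2 share the triple bond, C5 carries the hydroxymethyl group and C2 carries a hydrogen. Two bonds form, C7-C5 and O3-C2. The product has a five-membered ring made of C7, N1, O3, C2 and C5.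

Now back to the forecaster's reasoning. The forecaster judged that the para-fluorine should have little electronic influence. It thought the hydroxymethyl group on C5 a weak donor that should change the alkyne only slightly. The forecaster reasoned that the cost of bending the linear dipole and the alkyne should dominate the barrier. The forecaster inferred a figure for the barrier from all this.

The forecaster then turned to the lengths of the new bonds. The forecaster reasoned that C7-C5 should be the more advanced bond as a link between two carbon atoms. It expected O3-C2 to stay the longer of the two since bonding at oxygen should trail. The forecaster argued that the strongly exothermic closing of the ring should place the transition state early, with both forming bonds still long.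

Let us leave the reasoning there and go through the calculation one item at a time, energies to begin with. What follows is electronic energy at ωB97M-V/def2-TZVP on geometries from B3LYP-D3(BJ)/def2-SVP in the gas phase, with each barrier counted from the separated molecules, wherever nothing else is named. Over the whole step the calculation gives a reaction energy of -85.3 kcal/mol in electronic energy between the separate, relaxed molecules of the two sides at ωB97M-V/def2-TZVP//B3LYP-D3(BJ)/def2-SVP in the gas phase.

What does it cost to bend the two molecules into their shapes at the saddle point? The electronic distortion energy of partner B at B3LYP-D3(BJ)/def2-SVP in the gas phase, 6.1 kcal/mol, is smaller than that of partner A, 18.1 kcal/mol. How do those costs meet the interaction between the two? The 18.1 kcal/mol of electronic energy to distort partner A, the 6.1 kcal/mol of electronic energy to distort partner B and the electronic interaction energy of -13.7 kcal/mol between them add up to the barrier of 10.5 kcal/mol in electronic energy above the separated molecules at B3LYP-D3(BJ)/def2-SVP in the gas phase.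

The step you asked about has a barrier of 14.3 kcal/mol in electronic energy above the separated molecules at ωB97M-V/def2-TZVP//B3LYP-D3(BJ)/def2-SVP in the gas phase. The blind forecast of 14.0 kcal/mol for the barrier in electronic energy above the separated molecules at ωB97M-V/def2-TZVP//B3LYP-D3(BJ)/def2-SVP in the gas phase was 0.3 kcal/mol too low, which counts as a hit.

Now the geometry of that saddle point, which has a single imaginary frequency of 426i cm-1. The optimised structure shows C7-C5 measuring 2.24 Å at the transition state. The forecast of 2.20 Å for C7-C5 was 0.04 Å too short, which counts as a hit. For the other new bond, the same structure shows O3-C2 measuring 2.26 Å. The forecast of 2.32 Å for O3-C2 was 0.06 Å too long, which counts as a hit. For comparison, the product has C7-C5 measuring 1.44 Å at the product end of the path and O3-C2 measuring 1.34 Å.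

Lengths are one measure, and bond orders are another. Charges are IAO charges and bond orders are Wiberg bond orders in the IAO basis, at B3LYP-D3(BJ)/def2-SVP. The saddle point has C7-C5 with a bond order of 0.25 at the transition state and O3-C2 with a bond order of 0.23. The bonds already present in the partners stand as N1-O3 with a bond order of 1.41, C7-N1 with a bond order of 2.09 and C5-C2 with a bond order of 2.58. On average the two forming bonds stand at 20% of their change in bond order, and the balance between them comes to a synchronicity of 0.96 at the transition state. The blind forecast that the transition state would be early holds: the saddle point is early.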